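`C/[CH:1]=[CH:2]\Cl.C[C:5](=[O:7])[O:4][OH:9]>>C[C@H:1]1[C@@H:2](Cl)[O:9]1.C[C:5]([OH:7])=[O:4]`

`C/[CH:1]=[CH:2]\CO.C[C:5](=[O:7])[O:4][OH:9]>>C[C@H:1]1[C@@H:2](CO)[O:9]1.C[C:5]([OH:7])=[O:4]`

Read from left to right, both reactions drawn here are of one class: each is an epoxidation of an alkene by a peracid (the Prilezhaev reaction).

The one change between the two structures is the group on C2: a chlorine atom in the chloro member, a hydroxymethyl group in the hydroxymethyl member. C2 is an alkene carbon and takes on a bond to oxygen in the reaction, so the changed group sits directly on a reacting atom. In the hydroxymethyl member its carbon is the atom attached to C2, and its hydroxyl oxygen stands one carbon away. The rest of the alkene is the same in both: C1 is double-bonded to C2 and carries a methyl group. The partner in both is peracetic acid, with O9 bearing H9, O9 joined to O4, O4 joined to C5, and C5 double-bonded to O7. For both reactions, O9 is handed to the alkene: C1-O9 and C2-O9 form and close a three-membered ring of C1, C2 and O9, and C1-C2 drops to a single bond. O9-O4 breaks, O9-H9 breaks, H9-O7 forms, C5-O7 drops to a single bond and O4-C5 rises to a double bond. The products are an epoxide with the methyl group on C1 and the changed group on C2, plus acetic acid.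

Every barrier below is an electronic energy at B3LYP-D3(BJ)/def2-SVP; which barrier is the lower is said only for gaps over 1.0 kcal/mol; no structure is optimised anew in the solvent model: the geometries are the gas-phase ones; the two barriers have the same kind of zero: the separated molecules.

The chloro member comes to a barrier of 14.6 kcal/mol in the gas phase, the hydroxymethyl member to one of 6.3 kcal/mol; the gap is 8.3 kcal/mol, and the lower barrier is the hydroxymethyl member's.

For the chloro member the barrier in a conductor-like polarizable continuum model of acetonitrile is 12.6 kcal/mol, for the hydroxymethyl member it is 6.5 kcal/mol: the hydroxymethyl member has the lower barrier, by 6.1 kcal/mol.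

Going from the gas phase to the conductor-like model of acetonitrile, the barrier of the chloro member moves by -2.0 kcal/mol, that of the hydroxymethyl member by +0.2 kcal/mol; the gap between the two, counted as the hydroxymethyl member's barrier less the chloro member's, changes from -8.3 kcal/mol to -6.1 kcal/mol, by 2.2 kcal/mol.

For the 539 pairs counted in this class, which 397 reactions make up, the sizes of the moves have these medians: 1.7 kcal/mol for a barrier, 0.5 kcal/mol for a gap; for eight of ten gaps the move is 1.3 kcal/mol or less; 380 of the pairs have a gap that is called in the gas phase: in the conductor-like model of acetonitrile the order is kept in 320 of these, turned round in 3 and too close to call in 57; the count takes in this pair too.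

If a further pair of this class is in question, the estimate of the gap in the conductor-like model of acetonitrile is the gap in the gas phase, to within 1.3 kcal/mol in eight cases of ten; a barrier by itself moves by 1.7 kcal/mol in the median, at least twice as far as a gap (0.5 kcal/mol); what is counted is what the change of medium does to a pair's gap, not the error of the continuum model.

This pair's own move of the gap, 2.2 kcal/mol, lies beyond the 1.3 kcal/mol that covers eight cases of ten; the pair's order holds: the hydroxymethyl member has the lower barrier in the gas phase and in the conductor-like model of acetonitrile.

How often such an estimate holds was counted on some computed cases of the class; for further cases it may hold less often.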